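In `CC(C)(C)[C:8]1=[CH:5][CH2:6][S:7](=O)(=O)[CH2:1][CH:3]=[CH:10]1>>CC(C)(C)/[C:8]([CH:5]=[CH2:6])=[CH:10]/[CH:3]=[CH2:1].O=[S:7]=O` the bonds to be broken are C6-S7 and C1-S7, both at the sulfur atom S7. The step drawn here, read from left to right, is a cheletropic loss of sulfur dioxide from a 2,7-dihydrothiepine 1,1-dioxide to a hexa-1,3,5-triene whose middle double bond is cis along the chain. The reactant `CC(C)(C)[C:8]1=[CH:5][CH2:6][S:7](=O)(=O)[CH2:1][CH:3]=[CH:10]1` is a seven-membered ring of six carbon atoms and S7. S7 bears two oxygen atoms and links the two methylene carbons C6 and C1. In the ring, a double bond joins C8 to C5, a second joins C3 to C10, and a single bond joins C8 to C10. C8 carries the tert-butyl group, and C5, C10 and C3 each carry one hydrogen. S7 leaves with its two oxygen atoms as `O=S=O`, and the ring is open between C6 and C1. In the triene `[CH2:1]=[CH:3]/[CH:10]=[C:8](\[CH:5]=[CH2:6])C(C)(C)C`, C6-C5, C8-C10 and C3-C1 each rise to a double bond, and C5-C8 and C10-C3 each drop to a single bond. C6 and C1 are now methylene ends of the chain, and C8 bears the tert-butyl group and the vinyl group of C5 and C6. Counted from the reactant at its lowest located minimum: electronic energies, gas phase, geometries from B3LYP-D3(BJ)/def2-SVP throughout. From M06-2X/def2-TZVP to ωB97M-V/def2-TZVP this step's barrier goes from 36.4 kcal/mol to 39.2 kcal/mol: by +2.8 kcal/mol. Among the 109 steps of its class computed alike the median move is +2.7 kcal/mol; between +2.5 kcal/mol and +3.0 kcal/mol lie eight of ten: this step lies inside that span. A next step of this class computed alike: its barrier at M06-2X/def2-TZVP plus the class's median, give or take 0.3 kcal/mol, is what to expect at ωB97M-V/def2-TZVP: it held in eight of ten or more of these steps. Taken as it is, this step's barrier at M06-2X/def2-TZVP misses the one at ωB97M-V/def2-TZVP by 2.8 kcal/mol; the sum with the median, 39.1 kcal/mol, is 0.1 kcal/mol off, within the allowance. This step is one of the 109 steps counted.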